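On seeing `NN(C[C@H](COc1ccccc1)[OH:3])C(=O)c1ccccc1O.Cn1cc[n+:9]([C:2](C)=O)c1.CC(C)C(=O)[O-:5]>>C[C:2](=O)[O:3][C@@H](COc1ccccc1)CN(N)C(=O)c1ccccc1O.CC(C)C(=O)[OH:5].Cn1cc[n:9]c1`, the forecaster reasoned that the acetyl carbon on the cationic ring should be very electrophilic and that the ring should be an excellent leaving group. In kind, the step is an acyl transfer from an acyl imidazolium ion to an alcohol, with a carboxylate taking the proton. The substrate bears its hydroxyl group on a secondary carbon, flanked by a phenoxymethyl group and by a methylene group on the acylated nitrogen of a hydrazide unit. The phenol hydroxyl group and the terminal amino group appear unchanged in the product. The acetyl methylimidazolium carries the acetyl carbon C2 on ring nitrogen N9, and the isobutyrate offers its oxygen O5. O3-C2 forms and C2-N9 breaks, while O3-H3 breaks and H3-O5 forms.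

The forecaster was shown the structures, the changing bonds, the method and what was asked, but no number. The forecaster pictured the reactants in the gas phase as a tight ion pair, with the carboxylate against the positive ring and in contact with the hydroxyl group. It expected part of that binding to be given up as the carboxylate turns toward the proton, which would raise the barrier. It reasoned that the loss of charge and a strongly downhill step should offset part of that cost. The forecaster argued that a bare carboxylate in the gas phase should be a strong base, so the hydroxyl proton should be largely transferred at the saddle point. H3-O5 would then be only slightly longer than in an acid. The forecaster expected C2 to be nearly tetrahedral at the saddle point, and it reasoned that C2-N9 should be moderately stretched with expulsion of the ring beginning.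

How large is the barrier? The origin of the coordinates and energies is the neural network potential OrbMol v2. The potential imitates ωB97M-V with def2-TZVPD. Each electronic energy carries a correction from a small network taught on related steps at the potential's target DFT level. Values are gas-phase electronic energy, counted from the minimum at the start of the path; in that minimum the molecules form one complex. The computation returns a 7.8 kcal/mol barrier. The blind forecast of 12.0 kcal/mol for the barrier turned out 4.2 kcal/mol too high. Next comes a reaction energy of -17.9 kcal/mol from one end of the path to the other, with the products still together as one complex. One arrangement and conformer of the partners was followed, and a lower one is not ruled out.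

The geometries at the two sides frame the bonds in question. In the reactants the calculation shows C2-N9 measuring 1.45 Å in the path's first minimum and O3-H3 measuring 1.01 Å at the path's reactant end. The products show O3-C2 of length 1.36 Å at the path's product end and H3-O5 measuring 0.98 Å at the path's product end. The bond orders are of Wiberg's kind, from GFN2-xTB. What does the transition state look like around the proton? Here the optimised structure shows O3-H3 with a bond order of 0.34 in the transition state and H3-O5 with a bond order of 0.49. The distances there are O3-H3 measuring 1.25 Å in the transition structure and H3-O5 measuring 1.16 Å in the transition state. The forecast of 1.12 Å for H3-O5 turned out 0.04 Å too short. At the acetyl carbon, the transition state has O3-C2 measuring 1.94 Å in the transition structure and O3-C2 with a bond order of 0.35. The ring side of that carbon shows C2-N9 with a bond order of 0.84 and C2-N9 measuring 1.51 Å at the saddle point. The guess of 1.70 Å for C2-N9 turned out 0.19 Å too long. The electronic energies hold no zero-point energy, while a hydrogen moves in this step. The path ends with the imidazole off the carbon, and a shallow adduct in between cannot be ruled out at the reference level.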